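Bonds to make and break in `Clc1cccc(S[C:3]([O:2][CH2:4][CH:5]=[CH2:7])=[S:8])c1>>Clc1cccc(S[C:3](=[O:2])[S:8][CH2:7][CH:5]=[CH2:4])c1`: S8-C7 forms, O2-C4 breaks. I start there and read the rest off the drawing. C3 carries O2, S8 and the sulfur on the chlorinated ring. That sulfur and the ring are drawn alike on both sides, so I set them aside. O2 holds the three-carbon chain at C4. C7 is the other end of that chain, so the chain ends up on S8 through its opposite end. Now the drawn double bonds. C3-O2 rises to a double bond. S8-C3 drops to a single bond. C4-C5 rises to a double bond. C5-C7 drops to a single bond. At the transition state the reacting atoms S8, C3, O2, C4, C5 and C7 form a ring of six atoms, and its shape is chair.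

The step drawn here, read from left to right, is a concerted [3,3] rearrangement of an O-allylic thiono compound to the S-allylic thiolo compound.

I have three questions. How high is this saddle point? From which zero do I count it? What becomes of the number when the level changes on the same structures?

Before any energy I fix the terms: what follows is electronic energy at ωB97M-V/def2-TZVP on geometries from B3LYP-D3(BJ)/def2-SVP in the gas phase wherever nothing else is named, with each barrier counted from the reactant at its lowest located minimum. The calculation puts the saddle point at a 30.7 kcal/mol barrier above the reactant at its lowest located minimum, in electronic energy at ωB97M-V/def2-TZVP//B3LYP-D3(BJ)/def2-SVP in the gas phase. I keep that as my reference.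

Next, the zero. The path has its own minimum on the reactant side, and I count from there now. That count comes to a 23.5 kcal/mol barrier above the minimum at the reactant end of the path, in electronic energy at ωB97M-V/def2-TZVP//B3LYP-D3(BJ)/def2-SVP in the gas phase.

Next, the level. Level after level on the same structures (the saddle point and the minima on both sides, from B3LYP-D3(BJ)/def2-SVP), the barrier in electronic energy above the reactant at its lowest located minimum in the gas phase reads 26.1 kcal/mol at B3LYP-D3(BJ)/def2-SVP, 31.5 kcal/mol at M06-2X/def2-TZVP, 27.7 kcal/mol at PBE0-D3(BJ)/def2-TZVP and 30.7 kcal/mol at ωB97M-V/def2-TZVP. I now take two of these against the level of the geometry. Going from B3LYP-D3(BJ)/def2-SVP to M06-2X/def2-TZVP//B3LYP-D3(BJ)/def2-SVP, in electronic energy in the gas phase, raises the barrier, counted from the reactant at its lowest located minimum, by 5.4 kcal/mol. Going from B3LYP-D3(BJ)/def2-SVP to PBE0-D3(BJ)/def2-TZVP//B3LYP-D3(BJ)/def2-SVP, in electronic energy in the gas phase, raises the barrier, counted from the reactant at its lowest located minimum, by 1.6 kcal/mol.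

Where does the step lead? The path closes with a reaction energy of -13.1 kcal/mol between the minima at the two ends of the path, in electronic energy at B3LYP-D3(BJ)/def2-SVP in the gas phase. It also closes with a reaction energy of -13.7 kcal/mol between the minima at the two ends of the path, in electronic energy at ωB97M-V/def2-TZVP//B3LYP-D3(BJ)/def2-SVP in the gas phase.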